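What stands on the reacting atoms, and what can be read before any number arrives? The step as drawn is `C[C@H:3]1[N:9]=[N:6][CH2:2][CH:7]=[C:1]1C(F)(F)F>>C/[CH:3]=[C:1](/C(F)(F)F)[CH:7]=[CH2:2].[N:9]#[N:6]`. C3 carries a methyl group and a bond to N9. C1, its neighbour in the ring, carries the trifluoromethyl group and a double bond to C7. C7 holds one hydrogen, and C2 is a methylene end bonded to N6. The reactant ring has six atoms. What must change? C3-N9 and C2-N6 break, C3-C1 and C7-C2 rise to double bonds, and C1-C7 drops to a single bond. The two nitrogens leave as dinitrogen. As drawn, from left to right, this step is a retro-Diels-Alder loss of dinitrogen from a 3,6-dihydropyridazine to a diene.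

From these structures one would expect the two carbon-nitrogen bonds to stretch in one concerted motion. The forecaster reasoned that the barrier would be low because the transition state would be early and the breaking single bonds would be weak. The forecaster judged that the substituents would lower the barrier a little. It reasoned that the reaction energy would be strongly negative because a nitrogen-nitrogen triple bond would replace a double bond and two carbon-nitrogen single bonds. A conjugated diene should also replace an isolated alkene in the ring.

A sceptic first asks what any such number is counted in, and from where. Barriers are counted from the reactant at its lowest located minimum; unless something else is named they are given in electronic energy, in the gas phase, at ωB97M-V/def2-TZVP//B3LYP-D3(BJ)/def2-SVP. How high, then, is the saddle point? The calculation finds a barrier in electronic energy above the reactant at its lowest located minimum at ωB97M-V/def2-TZVP//B3LYP-D3(BJ)/def2-SVP in the gas phase that comes to 15.9 kcal/mol. The blind forecast of 23.0 kcal/mol for the barrier in electronic energy above the reactant at its lowest located minimum at ωB97M-V/def2-TZVP//B3LYP-D3(BJ)/def2-SVP in the gas phase lies 7.1 kcal/mol over the calculated value.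

Is a bare electronic energy the whole answer? Zero-point energy is the vibrational energy that a molecule keeps even in its lowest vibrational state. Once it is counted, the answer is a barrier in electronic energy with zero-point energy above the reactant at its lowest located minimum at ωB97M-V/def2-TZVP//B3LYP-D3(BJ)/def2-SVP in the gas phase that comes to 13.8 kcal/mol. What about enthalpy? Here the computed figure is a barrier in enthalpy above the reactant at its lowest located minimum at ωB97M-V/def2-TZVP//B3LYP-D3(BJ)/def2-SVP in the gas phase that comes to 14.0 kcal/mol. Free energy has to be asked about separately, and the calculation brings a barrier in free energy (harmonic, 1 atm) above the reactant at its lowest located minimum at ωB97M-V/def2-TZVP//B3LYP-D3(BJ)/def2-SVP in the gas phase that comes to 13.6 kcal/mol. Going from electronic energy to free energy (harmonic, 1 atm) at B3LYP-D3(BJ)/def2-SVP in the gas phase lowers the barrier, counted from the reactant at its lowest located minimum, by 2.3 kcal/mol.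

Does the handling of the low modes matter? Taking them after Grimme brings a barrier in free energy (low modes after Grimme, 1 atm) above the reactant at its lowest located minimum at ωB97M-V/def2-TZVP//B3LYP-D3(BJ)/def2-SVP in the gas phase that comes to 13.6 kcal/mol. And the standard state? The harmonic treatment gives a barrier in free energy (harmonic, 1 M) above the reactant at its lowest located minimum at ωB97M-V/def2-TZVP//B3LYP-D3(BJ)/def2-SVP in the gas phase that comes to 13.6 kcal/mol, and the Grimme treatment gives a barrier in free energy (low modes after Grimme, 1 M) above the reactant at its lowest located minimum at ωB97M-V/def2-TZVP//B3LYP-D3(BJ)/def2-SVP in the gas phase that comes to 13.6 kcal/mol.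

One starting point remains to be tested, the reactant end of the path itself. Counting from there yields a barrier in electronic energy above the minimum at the reactant end of the path at ωB97M-V/def2-TZVP//B3LYP-D3(BJ)/def2-SVP in the gas phase that comes to 15.9 kcal/mol.

What lies on the other side of the saddle point, once dinitrogen and the diene stand apart? The calculation places there a -35.4 kcal/mol reaction energy in electronic energy between the separate, relaxed molecules of the two sides at ωB97M-V/def2-TZVP//B3LYP-D3(BJ)/def2-SVP in the gas phase. The blind forecast of -46.0 kcal/mol for the reaction energy in electronic energy between the separate, relaxed molecules of the two sides at ωB97M-V/def2-TZVP//B3LYP-D3(BJ)/def2-SVP in the gas phase lies 10.6 kcal/mol under the calculated value.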